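Start with what hangs on the ring atoms of `COc1cccc([C@@H:7]2[N:3]=[C:8](OC)[CH2:4]2)c1`. C8 carries a methoxy group, attached through its oxygen, and C8 is double-bonded to N3. C7 carries one hydrogen and an aryl ring, and this aryl ring bears a second methoxy group, meta to the ring carbon joined to C7. C4 is a plain methylene with two hydrogens, and it sits between C7 and C8. N3 has no group of its own: its two neighbours are C7 and C8. C7 is the one stereocentre in the drawing.

Counted round, the starting molecule is a four-membered ring of one nitrogen and three carbons, with one double bond in the ring. Nothing is added in this reaction and nothing leaves, so the product is an isomer of the starting molecule.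

The ring opens when C4-C7 breaks. In the same step C4-C8 rises to a double bond, N3-C7 rises to a double bond, and C8-N3 drops to a single bond. The whole change, with its labels, reads `COc1cccc([C@@H:7]2[N:3]=[C:8](OC)[CH2:4]2)c1>>COc1cccc(/[CH:7]=[N:3]/[C:8](OC)=[CH2:4])c1`.

What comes out is the open chain `[CH2:4]=[C:8](/[N:3]=[CH:7]/c1cccc(OC)c1)OC`. Its heavy-atom backbone runs C4, C8, N3, C7, with a double bond at each end of that run. C4 is now a methylene end. The methoxy group stays on C8, so that carbon holds the oxygen, C4 and N3. The aryl ring, with its own methoxy group untouched, stays on C7, and so does the hydrogen. C7 is no stereocentre in the product, and the double bond at C7 is drawn in the (E) form.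

41 reactions that we have computed ourselves make up a card of this reaction's class: each, as drawn, a four-electron ring opening of a 1-azetine, each with a path that joins its two ends; all of them are computed here along the path that forms the new carbon-nitrogen double bond in the (E) form, and start from a 2-methoxy-1-azetine with a group at position 4; the same holds of this reaction, which is not one of them. The level is ωB97M-V/def2-TZVP//B3LYP-D3(BJ)/def2-SVP in the gas phase, the energies are electronic, and a barrier counts from the minimum at the reactant end of the path. Eight of ten barriers of the card lie between 27.7 kcal/mol and 38.9 kcal/mol; the median, 34.8 kcal/mol, is the estimate for this reaction. With each member left out in turn, the median of the others misses its barrier by 2.9 kcal/mol on the mean and comes within two kcal/mol for 54% of them. This reaction's calculated barrier is 33.5 kcal/mol. This barrier lies inside the span in which eight of ten of the card's barriers lie. The estimate came out 1.3 kcal/mol too high, a miss smaller than the card's mean error of 2.9 kcal/mol. At the saddle point, C4-C7: between 2.12 Å and 2.17 Å in eight of ten of the card's reactions, 2.16 Å in their median, which is the estimate, 2.16 Å in the calculation, 0.00 Å apart. The saddle point is central, judged by how far the bond changes have come.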